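`[Rh+2:3]<-1<-2<-3<-4(<-[c]5(C)[c]1([c]4([c-]3(C)[c]25C)C)C)([O:1]C(C)=[O:5])<-[n:6]1c(cccc1-c1[cH:4]c(C(=O)O)ccn1)-c1ccc(nc1)F`

Both sides of the step keep N6 and O1 on Rh3, and the bond joining the two pyridine rings stays whole. Let us put the step on the board: `[Rh+2:3]<-1<-2<-3<-4(<-[c]5(C)[c]1([c]4([c-]3(C)[c]25C)C)C)([O:1]C(C)=[O:5])<-[n:6]1c(cccc1-c1[cH:4]c(C(=O)O)ccn1)-c1ccc(nc1)F>>[Rh+2:3]<-1<-2<-3<-45(<-[n:6]6c(-c7nccc(C(O)=O)[c:4]57)cccc6-c5ccc(nc5)F)(<-[c]5([c]4(C)[c]1(C)[c]2(C)[c-]35C)C)<-[O:1]=C([OH:5])C`. At the start Rh3 holds pentamethylcyclopentadienyl and acetate, and N6 of the central pyridine sits on the metal too. O5 is the acetate oxygen away from the metal, and C4 carries H4 on the outer pyridine, next to the carbon bearing the carboxylic acid. What happens here is a carbon-hydrogen cleavage at rhodium in which a bound carboxylate takes the hydrogen. In the drawing Rh3-C4 and H4-O5 form while C4-H4 breaks. The complex is a singly charged cation, taken without a counterion. Both geometries and energies come from a neural network potential named OrbMol v2.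

The forecaster saw the structures, the kind of step and a remark on the starting form, and no number. It took the metal for an electrophilic cationic centre and O5 for the internal base, swinging toward H4 in one concerted motion while C4 approached Rh3 and a metallacycle closed through the bond between the two pyridine rings. It judged H4 fairly acidic, the ring holding C4 being electron-poor with its own nitrogen and a neighbouring carboxylic acid, and it looked for an early to moderately advanced proton transfer. Against this it weighed the aryl groups flanking N6, which crowd the pentamethylcyclopentadienyl ring, the twist the pendant ring must undergo into coplanarity, and the strain from the acid beside C4, and it settled on a moderate barrier. For the product it set a strong metal-aryl bond and a chelate against the trade of a bound anionic acetate for a neutral acetic acid held weakly through its carbonyl oxygen, a loss of charge attraction that counts in the gas phase. An internal hydrogen bond from the new acid proton might recover a little, it reasoned, and it called the step slightly uphill. At the saddle point it pictured the distance from Rh3 to C4 already fairly short and the bond between C4 and H4 substantially stretched.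

Now we turn to the calculation. OrbMol v2 was fitted to ωB97M-V/def2-TZVPD; a small network taught at that level on similar steps corrected its electronic energies. The start is the form with one arm of the carboxylate free, and the cost of getting there from the chelate is left out. The scale is gas-phase electronic energy, from the starting form. We read a 5.0 kcal/mol barrier on this path. The path started from a single initial conformer. On the barrier the forecaster said 18.0 kcal/mol, which is 13.0 kcal/mol too high. The second minimum sits 12.1 kcal/mol below the first, and that leaves a barrier of 17.1 kcal/mol for the way back. The guess of 4.0 kcal/mol for end minus start ended up 16.1 kcal/mol too high. Electronic energies hold no zero-point energy, and a hydrogen moves in this step.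

Now we follow the atoms along the board. Rh3-C4 is 2.71 Å in the starting form, 2.24 Å at the top of the barrier and 2.05 Å in the final form. For Rh3-C4 in the transition state the guess, 2.24 Å, equals what was computed. C4-H4 is 1.09 Å in the starting form and 1.31 Å at the top of the barrier. The guess for C4-H4 in the transition structure, 1.36 Å, turned out 0.05 Å too long. At the top of the barrier H4-O5 is 1.33 Å, in the final form 0.98 Å. The angle C4-H4-O5 measures 165° at the top of the barrier. In the starting form Rh3-O1 is 2.03 Å, at the top of the barrier 2.09 Å, in the final form 2.17 Å. In the starting form Rh3-N6 is 2.19 Å, at the top of the barrier 2.18 Å, in the final form 2.16 Å. The angle N6-Rh3-C4 moves from 76° at the top of the barrier to 79° in the final form.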